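The question: which bonds are new and which are gone when the two molecules of this step become one, and how large is the correction to its reaction energy?

The step as drawn is `C/[CH:6]=[N+:4](/C)[O-:3].COC(=O)[C:5](C(F)(F)F)=[O:8]>>COC(=O)[C@@:5]1(C(F)(F)F)[O:3][N:4](C)[C@@H:6](C)[O:8]1`. The step drawn here, read from left to right, is a 1,3-dipolar cycloaddition of a nitrone to a carbonyl group.

The nitrone carries a methyl group and a hydrogen on C6, and a methyl group on N4. C6-N4 is drawn as a double bond, with the formal positive charge on N4 and the formal negative charge on O3. The second molecule is a ketone: its carbonyl carbon C5 is double-bonded to O8 and carries a trifluoromethyl group and a methoxycarbonyl group.

The right side holds one uncharged molecule with a five-membered ring, which runs from C5 through O3, N4, C6 and O8 back to C5. Two bonds are new. C6-O8 forms between the carbon of the nitrone and the oxygen of the ketone, and O3-C5 forms between the oxygen of the nitrone and the carbon of the ketone. C6-N4 drops to a single bond, and O8-C5 drops to a single bond. The formal charges on N4 and O3 are gone. C5 now bears O3, O8, the trifluoromethyl group and the methoxycarbonyl group, and the product is drawn with a defined configuration at both C5 and C6.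

Both reaction energies are differences between the separate, relaxed molecules of the two sides, product side less reactant side; throughout this class two molecules become one; energies, geometries and harmonic frequencies alike come from B3LYP-D3(BJ)/def2-SVP, gas phase. A correction of +3.7 kcal/mol leads from this step's reaction energy of -25.5 kcal/mol in electronic energy to -21.8 kcal/mol with zero-point energy. The correction is a change in zero-point energy, the energy that every vibration keeps even at absolute zero: where two molecules join, part of their translation and rotation turns into new vibrations, which add to the product side's zero-point energy. Across all classes, over 22,029 computed steps in which two molecules become one (none larger than 28 non-hydrogen atoms), +4.5 kcal/mol is the median correction, and from +3.4 kcal/mol to +5.6 kcal/mol lie four in five; for a step whose class is not counted, that gives: electronic reaction energy plus 4.5 kcal/mol, margin 1.1 kcal/mol. That count is mostly of cycloadditions, though, and a whole class of any kind can lie outside its margin. Within the class, over 36 counted steps, the correction has its median at +3.9 kcal/mol; +3.4 kcal/mol to +4.5 kcal/mol holds four of five; the step told here stands inside that range. With the class known, add 3.9 kcal/mol to a further step's electronic reaction energy to get the one with zero-point energy, with a margin of 0.6 kcal/mol, that range's farthest reach from its median; it is the correction's spread that the margin measures: how accurate the reaction energy is at this level is another matter. On this step the coarser rule gives -21.0 kcal/mol against -21.8 kcal/mol computed: 0.8 kcal/mol apart, inside the coarser rule's margin of 1.1 kcal/mol. The class's rule on this step: -25.5 kcal/mol plus 3.9 kcal/mol gives -21.6 kcal/mol, 0.2 kcal/mol from the computed -21.8 kcal/mol, inside the class's margin of 0.6 kcal/mol; here the class's rule comes nearer.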